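`F/[CH:8]=[CH:6]/[CH:5]=[CH2:1].C[Si](C)(C)C[CH:2]=[O:9]`

How high is the barrier of this step, if one saddle point can be quoted as several different numbers?

Look first at the groups on the reacting atoms. Fluorine sits on C8, at one end of a chain of four carbons, and C1 at the other end is a bare methylene. The inner carbons C5 and C6 carry hydrogen alone. The aldehyde carbon C2 carries a hydrogen and a methylene group that bears the trimethylsilyl group, and O9 is its carbonyl oxygen. The step as drawn is `F/[CH:8]=[CH:6]/[CH:5]=[CH2:1].C[Si](C)(C)C[CH:2]=[O:9]>>C[Si](C)(C)C[C@H:2]1[CH2:1][CH:5]=[CH:6][C@H:8](F)[O:9]1`.

As drawn, from left to right, this step is a hetero-Diels-Alder reaction of a diene with a heterodienophile.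

Two bonds form, C1-C2 and C8-O9, and a six-membered ring closes. In that ring C5-C6 rises to a double bond, while C1-C5 and C6-C8 each drop to a single bond, and C2-O9 drops to a single bond too. The saddle point studied here is the exo one, with its reacting atoms in a ring of six.

What would one say before any calculation? The forecaster judged the pairing to be unactivated. It reasoned that neither partner carried a strong withdrawing group. From this one would expect a barrier in the range of uncatalysed carbonyl additions. The forecaster also reasoned that two sigma bonds would replace two pi bonds, so the step should release energy. It expected less release than in an all-carbon case, because the carbonyl pi bond given up should itself be strong.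

Now to the calculation. What follows is electronic energy at ωB97M-V/def2-TZVP on geometries from B3LYP-D3(BJ)/def2-SVP in the gas phase, with each barrier counted from the separated molecules, wherever nothing else is named. This step has a barrier of 25.9 kcal/mol in electronic energy above the separated molecules at ωB97M-V/def2-TZVP//B3LYP-D3(BJ)/def2-SVP in the gas phase. The blind forecast of 27.0 kcal/mol for the barrier in electronic energy above the separated molecules at ωB97M-V/def2-TZVP//B3LYP-D3(BJ)/def2-SVP in the gas phase was 1.1 kcal/mol too high, which counts as a hit.

That figure is only the first of several kinds of energy. The next kind brings a barrier of 27.9 kcal/mol in electronic energy with zero-point energy above the separated molecules at ωB97M-V/def2-TZVP//B3LYP-D3(BJ)/def2-SVP in the gas phase. Then comes a barrier of 26.9 kcal/mol in enthalpy above the separated molecules at ωB97M-V/def2-TZVP//B3LYP-D3(BJ)/def2-SVP in the gas phase.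

The next quantity is the one that enters the rate of a step: the cost of reaching the saddle point, with heat and entropy both counted. The harmonic treatment gives a barrier of 40.9 kcal/mol in free energy (harmonic, 1 atm) above the separated molecules at ωB97M-V/def2-TZVP//B3LYP-D3(BJ)/def2-SVP in the gas phase. Its other standard state gives a barrier of 39.0 kcal/mol in free energy (harmonic, 1 M) above the separated molecules at ωB97M-V/def2-TZVP//B3LYP-D3(BJ)/def2-SVP in the gas phase. The treatment of the low modes brings a barrier of 41.9 kcal/mol in free energy (low modes after Grimme, 1 atm) above the separated molecules at ωB97M-V/def2-TZVP//B3LYP-D3(BJ)/def2-SVP in the gas phase. At the other standard state, the same treatment brings a barrier of 40.0 kcal/mol in free energy (low modes after Grimme, 1 M) above the separated molecules at ωB97M-V/def2-TZVP//B3LYP-D3(BJ)/def2-SVP in the gas phase.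

So far every count has begun at the separated molecules. The two partners can also meet in a complex, and the minimum at the reactant end of the path is a starting point of its own. From that minimum the calculation finds a barrier of 29.0 kcal/mol in electronic energy above the complex of the two partners at ωB97M-V/def2-TZVP//B3LYP-D3(BJ)/def2-SVP in the gas phase. The free-energy count from the same complex comes to a barrier of 32.0 kcal/mol in free energy (low modes after Grimme, 1 M) above the complex of the two partners at ωB97M-V/def2-TZVP//B3LYP-D3(BJ)/def2-SVP in the gas phase.

Where does the step lead? The path ends with a -31.2 kcal/mol reaction energy in electronic energy between the minima at the two ends of the path at ωB97M-V/def2-TZVP//B3LYP-D3(BJ)/def2-SVP in the gas phase. The smaller basis shows a -27.8 kcal/mol reaction energy in electronic energy between the minima at the two ends of the path at B3LYP-D3(BJ)/def2-SVP in the gas phase. The separated sides show a -34.4 kcal/mol reaction energy in electronic energy between the separate, relaxed molecules of the two sides at ωB97M-V/def2-TZVP//B3LYP-D3(BJ)/def2-SVP in the gas phase. The blind forecast of -20.0 kcal/mol for the reaction energy in electronic energy between the separate, relaxed molecules of the two sides at ωB97M-V/def2-TZVP//B3LYP-D3(BJ)/def2-SVP in the gas phase was 14.4 kcal/mol too high.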